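Notes on one step, starting from the frontier orbitals of the two molecules: `C[C:1](C)=[N+:6]([O-:8])[O-:3].CC(C)(OC(F)(F)F)[CH:4]=[O:5]>>CC(C)(OC(F)(F)F)[C@@H:4]([C:1](C)(C)[N+:6](=[O:8])[O-:3])[O-:5]`

Partner A is `C[C:1](C)=[N+:6]([O-:8])[O-:3]`, which bears C1, O3, N6 and O8, and partner B is `CC(C)([CH:4]=[O:5])OC(F)(F)F`, which bears C4 and O5. Partner A has the HOMO of partner A at -4.9 eV at B3LYP-D3(BJ)/ma-def2-SVP (with p functions on hydrogen) and the LUMO of partner A at 0.3 eV at B3LYP-D3(BJ)/ma-def2-SVP (with p functions on hydrogen). Partner B has the HOMO of partner B at -7.7 eV at B3LYP-D3(BJ)/ma-def2-SVP (with p functions on hydrogen) and the LUMO of partner B at -1.6 eV at B3LYP-D3(BJ)/ma-def2-SVP (with p functions on hydrogen). Which HOMO-to-LUMO pairing is the narrow one? The gap from the HOMO of partner B to the LUMO of partner A at B3LYP-D3(BJ)/ma-def2-SVP (with p functions on hydrogen), 8.0 eV, is larger than the gap from the HOMO of partner A to the LUMO of partner B at B3LYP-D3(BJ)/ma-def2-SVP (with p functions on hydrogen), 3.3 eV.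

As drawn, from left to right, this step is an addition of a nitronate to an aldehyde, the carbon-carbon step of the Henry reaction.

Now the drawing. C1 carries two methyl groups and a double bond to N6, and N6 bears O3 and O8. C4 is the aldehyde carbon, double-bonded to O5 and attached to a carbon with two methyl groups and a trifluoromethoxy group. One bond forms, C1-C4, and none breaks as drawn. C1-N6 drops to a single bond, C4-O5 drops to a single bond, and N6-O8 rises to a double bond. Open questions: how far has each of these bonds moved at the saddle point, and where does that point lie between the two ends?

The charges are IAO charges and the bond orders are of Wiberg's kind, in the IAO basis, at B3LYP-D3(BJ)/ma-def2-SVP (with p functions on hydrogen). The optimised saddle point has a C1-C4 distance of 2.00 Å at the transition state and a C1-C4 bond order of 0.51, and the product end has a C1-C4 distance of 1.62 Å at the product end of the path. C1-C4 has covered 59% of the way to its product bond order at the transition state. On the old double bonds, the saddle point shows a C1-N6 bond order of 1.07 and a C4-O5 bond order of 1.43. Around nitrogen it shows an N6-O8 bond order of 1.34 and an N6-O3 bond order of 1.36. This is a central transition state. Is there a stop on the way? The path runs in one stage.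

Which way does charge go? The nitronate carbon shows a charge of -0.01 e on C1 at the reactant end of the path and a charge of 0.01 e on C1 at the transition state. The aldehyde carbon shows a charge of 0.27 e on C4 at the reactant end of the path and a charge of 0.17 e on C4 at the transition state.

Energies next. The setting, unless another is named: free energy (harmonic, 1 atm), PBE0-D3(BJ)/def2-TZVP//B3LYP-D3(BJ)/ma-def2-SVP (with p functions on hydrogen), a conductor-like polarizable continuum model of dimethyl sulfoxide; a barrier is measured from the separated molecules; the geometries were optimised in that medium too. What does it cost to bend each partner into shape? The electronic distortion energy of partner A at B3LYP-D3(BJ)/ma-def2-SVP (with p functions on hydrogen) in a conductor-like polarizable continuum model of dimethyl sulfoxide, 12.8 kcal/mol, is smaller than that of partner B, 21.3 kcal/mol. Set beside those costs, there is an electronic interaction energy of -31.9 kcal/mol between the two distorted partners at the transition state at B3LYP-D3(BJ)/ma-def2-SVP (with p functions on hydrogen) in a conductor-like polarizable continuum model of dimethyl sulfoxide.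

How high is the step? The calculation gives a 16.4 kcal/mol barrier at PBE0-D3(BJ)/def2-TZVP//B3LYP-D3(BJ)/ma-def2-SVP (with p functions on hydrogen) in a conductor-like polarizable continuum model of dimethyl sulfoxide, in free energy (harmonic, 1 atm), above the separated molecules. And where does it end? The product side comes with an 11.8 kcal/mol reaction energy at PBE0-D3(BJ)/def2-TZVP//B3LYP-D3(BJ)/ma-def2-SVP (with p functions on hydrogen) in a conductor-like polarizable continuum model of dimethyl sulfoxide, in free energy (harmonic, 1 atm), between the separate, relaxed molecules of the two sides.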